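A: The forecaster could see the structures, the bonds that change, the level and the medium, and it could see no number of the calculation.

B: Which structures, then?

A: The step as drawn is `FC(F)(F)[C@H:5]([C@H:2](F)[CH:6]=[CH2:3])[CH:7]=[CH2:1]>>FC(F)(F)/[CH:5]=[CH:7]/[CH2:1][CH2:3]/[CH:6]=[CH:2]/F`. As drawn, from left to right, this step is a Cope rearrangement.

B: What can be read off the drawing?

A: Fluorine stands on C2 and the trifluoromethyl group on C5, and these two carbons are joined in the reactant. C2-C5 breaks and C3-C1 forms. C6-C2 and C5-C7 rise to double bonds, while C3-C6 and C7-C1 drop to single bonds.

B: And the shape of the ring?

A: The reacting atoms form a ring of six atoms, and the path asked about is the boat: at the saddle point those six atoms lie roughly as in the boat form of cyclohexane, not as in its chair form.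

B: What did the forecaster reason from there?

A: The forecaster reasoned that the two allyl halves would lie eclipsed in the boat. It expected the central carbons of those halves to repel each other, and that repulsion should push the barrier up.

B: And the two substituents?

A: The forecaster thought both groups would withdraw electrons and weaken C2-C5. It expected them to take something off the barrier of the bare boat.

B: What about the geometry?

A: The forecaster expected a long breaking bond and a forming bond that would also be stretched. It judged that the two distances would stay comparable, and that the transition state would be central.

B: How high is the barrier, then?

A: The level is ωB97M-V/def2-TZVP//B3LYP-D3(BJ)/def2-SVP in the gas phase, the energies are given in free energy (harmonic, 1 M) and a barrier is counted from the minimum at the reactant end of the path, unless something else is named. One set of structures, the saddle point and the minima on both sides as optimised at B3LYP-D3(BJ)/def2-SVP, gives a barrier in free energy (harmonic, 1 M) above the minimum at the reactant end of the path in the gas phase of 39.3 kcal/mol at B3LYP-D3(BJ)/def2-SVP, 39.1 kcal/mol at B3LYP-D3(BJ)/6-31G(d), 47.4 kcal/mol at ωB97X-D/def2-SVP, 47.3 kcal/mol at ωB97X-D/def2-TZVP and 48.3 kcal/mol at ωB97M-V/def2-TZVP. The blind forecast of 39.0 kcal/mol for the barrier in free energy (harmonic, 1 M) above the minimum at the reactant end of the path at ωB97M-V/def2-TZVP//B3LYP-D3(BJ)/def2-SVP in the gas phase was 9.3 kcal/mol too low.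

B: How do the two ends of the path compare?

A: The calculation gives a -0.7 kcal/mol reaction energy in free energy (harmonic, 1 M) between the minima at the two ends of the path at ωB97M-V/def2-TZVP//B3LYP-D3(BJ)/def2-SVP in the gas phase.

B: And what happens between the ends?

A: The path runs in one stage, and the saddle point has a single imaginary frequency of 474i cm-1.

B: Take the forming bond.

A: The calculation leaves C3-C1 measuring 1.55 Å at the product end of the path, against C3-C1 measuring 2.28 Å at the transition state. The forecast of 2.15 Å for C3-C1 was 0.13 Å too short, which counts as a hit.

B: Now the bond that breaks.

A: The optimised structures have C2-C5 measuring 1.54 Å at the reactant end of the path, against C2-C5 measuring 2.26 Å at the transition state. The forecast of 2.25 Å for C2-C5 was 0.01 Å too short, which counts as a hit.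

B: What does the imaginary mode do with these two bonds?

A: Of the stretching of the two forming and breaking bonds in the imaginary mode, C3-C1 makes up 57%, and of the stretching of the two forming and breaking bonds in the imaginary mode, C2-C5 makes up 43%.

B: What of the other four bonds on the ring?

A: By bond order is meant the Wiberg bond order in the IAO basis, by charge the IAO charge, at B3LYP-D3(BJ)/def2-SVP. The saddle point has a C6-C2 bond order of 1.41 at the transition state and a C5-C7 bond order of 1.42. Beside them stand a C3-C6 bond order of 1.51 and a C7-C1 bond order of 1.51.

B: And the two bonds that form and break?

A: Here the saddle point carries a C3-C1 bond order of 0.35 and a C2-C5 bond order of 0.36. C3-C1 has covered 35% of the way to its product bond order, and C2-C5 has covered 63% of the way to its product bond order. The two forming and breaking bonds have made 49% of their change in bond order on average. The blind forecast that the transition state would be central holds: this is a central transition state.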